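`COC(OC)[C@@H:3]1[CH2:7][C:1](c2ccccc2)=[N:9]1`

One bond has to break, C7-C3, and no new bond between separate atoms has to form: `COC(OC)[C@@H:3]1[CH2:7][C:1](c2ccccc2)=[N:9]1>>COC(OC)/[CH:3]=[N:9]\[C:1](c1ccccc1)=[CH2:7]`. The starting material is a four-membered ring holding one nitrogen and three carbons. C1 carries the phenyl group and is double-bonded to N9, C3 carries the carbon with the two methoxy groups, and C7 is the methylene between C3 and C1. With C7-C3 gone, the chain runs C3, N9, C1, C7. To draw the product, C7-C1 rises to a double bond, N9-C3 rises to a double bond, and C1-N9 drops to a single bond. The product keeps only the phenyl ring.

The step drawn here, read from left to right, is a four-electron ring opening of a 1-azetine.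

How high is the climb to the saddle point? From which point on the path is it counted? How far does the figure move when the energies are redone with another method on the same geometries? What does a solvent do to it? And where does the open chain end up relative to the ring?

Before any figure, a word on the bookkeeping: what follows is electronic energy at ωB97M-V/def2-TZVP on geometries from B3LYP-D3(BJ)/def2-SVP in the gas phase wherever nothing else is named, with each barrier counted from the reactant at its lowest located minimum. The number for the notebook is a barrier in electronic energy above the reactant at its lowest located minimum at ωB97M-V/def2-TZVP//B3LYP-D3(BJ)/def2-SVP in the gas phase that comes to 41.8 kcal/mol. One saddle point can carry more than one number, depending on where the count starts. The path has its own starting point too, and there the calculation reaches a barrier in electronic energy above the minimum at the reactant end of the path at ωB97M-V/def2-TZVP//B3LYP-D3(BJ)/def2-SVP in the gas phase that comes to 40.3 kcal/mol.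

Next I keep the geometries fixed and change only the method. Across the methods on hand, the barrier in electronic energy above the reactant at its lowest located minimum in the gas phase, always with the saddle point and the minima on both sides as optimised at B3LYP-D3(BJ)/def2-SVP, comes to 39.5 kcal/mol at B3LYP-D3(BJ)/def2-SVP, 37.6 kcal/mol at B3LYP-D3(BJ)/def2-TZVP, 44.9 kcal/mol at ωB97X-D/def2-SVP, 43.2 kcal/mol at ωB97X-D/def2-TZVP and 41.8 kcal/mol at ωB97M-V/def2-TZVP. The yardstick for each shift is the level that produced the geometries. Staying with the same functional, going from B3LYP-D3(BJ)/def2-SVP to B3LYP-D3(BJ)/def2-TZVP//B3LYP-D3(BJ)/def2-SVP, in electronic energy in the gas phase, lowers the barrier, counted from the reactant at its lowest located minimum, by 1.9 kcal/mol. Swapping the functional, going from B3LYP-D3(BJ)/def2-SVP to ωB97X-D/def2-SVP//B3LYP-D3(BJ)/def2-SVP, in electronic energy in the gas phase, raises the barrier, counted from the reactant at its lowest located minimum, by 5.4 kcal/mol. Swapping the functional and the basis set, going from B3LYP-D3(BJ)/def2-SVP to ωB97X-D/def2-TZVP//B3LYP-D3(BJ)/def2-SVP, in electronic energy in the gas phase, raises the barrier, counted from the reactant at its lowest located minimum, by 3.7 kcal/mol.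

Last comes the solvent, the thing a chemist picks when planning a run. Two solvents and two continuum models are on hand. For the first solvent, going from the gas phase to a conductor-like polarizable continuum model of acetonitrile at B3LYP-D3(BJ)/def2-SVP, in electronic energy, moves the barrier, counted from the reactant at its lowest located minimum, by 0.6 kcal/mol, which counts as about the same, and going from the gas phase to the SMD (solvation model based on density) continuum model of acetonitrile at B3LYP-D3(BJ)/def2-SVP, in electronic energy, moves the barrier, counted from the reactant at its lowest located minimum, by 0.1 kcal/mol, which counts as about the same. For the second, going from the gas phase to a conductor-like polarizable continuum model of toluene at B3LYP-D3(BJ)/def2-SVP, in electronic energy, moves the barrier, counted from the reactant at its lowest located minimum, by 0.3 kcal/mol, which counts as about the same, and going from the gas phase to the SMD (solvation model based on density) continuum model of toluene at B3LYP-D3(BJ)/def2-SVP, in electronic energy, moves the barrier, counted from the reactant at its lowest located minimum, by 0.6 kcal/mol, which counts as about the same.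

That leaves the other end of the step, the open chain. The step has a reaction energy in electronic energy between the minima at the two ends of the path at ωB97M-V/def2-TZVP//B3LYP-D3(BJ)/def2-SVP in the gas phase that comes to 4.1 kcal/mol. It also has a reaction energy in electronic energy between the minima at the two ends of the path at B3LYP-D3(BJ)/def2-SVP in the gas phase that comes to -0.9 kcal/mol.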